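`F[C:1]F.C[C:7](Br)=[CH2:2]>>C[C@:7]1(Br)[C:1](F)(F)[CH2:2]1`

`F[C:1]F.COC[C:7](C)=[CH2:2]>>COC[C@@:7]1(C)[C:1](F)(F)[CH2:2]1`

The pair shown is made of two reactions of a single class: from left to right as drawn, an addition of a singlet carbene to an alkene (cyclopropanation) each time.

In both reactions the left-hand side holds the same carbene, its carbon C1 bearing two fluorines, beside an alkene whose double bond joins a methylene end, C2, to C7. The right-hand side of each is one molecule built on a three-membered carbon ring. In that ring stand two bonds that the left-hand side does not have, C1-C2 and C1-C7, while the C2-C7 double bond drops to a single bond. No link between these three atoms is gone. The one group that is changed stands on C7. In the bromo member it is a bromine atom, bonded directly to C7. In the methoxymethyl member it is a methoxymethyl group, bonded to C7 through its methylene carbon, with the oxygen one atom beyond that carbon. On the right-hand side each group is still on C7, now a ring atom, so on both sides it sits on an atom whose bonds change.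

The same structures, optimised at B3LYP-D3(BJ)/def2-SVP, are used for both kinds of energy, and the harmonic frequencies come from that level; the level B3LYP-D3(BJ)/def2-SVP and the gas phase are common to the four reaction energies; a reaction energy is, for both members, the difference between the separate, relaxed molecules of the two sides, left-hand side subtracted from right-hand side; a difference of 1.0 kcal/mol or less is too close to call; above that, the lower reaction energy is the more negative or less positive one; the zero-point-corrected energy of a molecule is its electronic energy together with what its harmonic vibrations hold at absolute zero.

In electronic energy the reaction energy of the bromo member is -52.0 kcal/mol and that of the methoxymethyl member -55.8 kcal/mol: a difference of 3.8 kcal/mol, and the methoxymethyl member lies lower.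

The bromo member has a reaction energy of -48.0 kcal/mol in the zero-point-corrected energy, the methoxymethyl member one of -51.8 kcal/mol; the difference comes to 3.8 kcal/mol, and the lower value belongs to the methoxymethyl member.

The difference, the methoxymethyl member's reaction energy less the bromo member's, is itself a reaction energy: that of a formal exchange, the methoxymethyl member's reaction run forwards and the bromo member's run backwards.

The bromo member's reaction energy shifts by +4.0 kcal/mol between electronic energy and the zero-point-corrected energy; the methoxymethyl member's shifts by +4.0 kcal/mol: the difference stays at -3.8 kcal/mol, the same to the tenth.

The count for this class covers 106 pairs built from 78 reactions: the median shift of a reaction energy is 4.0 kcal/mol in size, the median change of a difference 0.1 kcal/mol; eight in ten differences change by 0.3 kcal/mol or less; for the 65 pairs that can be ranked in electronic energy, the ranking in the zero-point-corrected energy is the same in 62, reversed in none and too close to call in 3; this pair is part of that count.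

Looking ahead to the next pair of this class, take the difference in the zero-point-corrected energy to be its value in electronic energy: within 0.3 kcal/mol of that value eight times out of ten; the ranking is kept in 62 of 65 ranked pairs; for a single reaction energy the median shift is 4.0 kcal/mol, two times the difference's 0.1 kcal/mol or more; agreement between the two settings is counted; the accuracy of the harmonic treatment is a separate matter.

The rule holds exactly here: the difference is the same to the tenth at both settings; the methoxymethyl member stays the lower member, in electronic energy and in the zero-point-corrected energy.

How often such an estimate holds was counted on some computed cases of the class; for further cases it may hold less often.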